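A: The forecaster thought of one cyclic motion of the boron on seeing `C[B:2](C)[CH2:5]/[CH:7]=[CH:3]/C1CC1>>C[B:2](C)[C@@H:3](C1CC1)[CH:7]=[CH2:5]`.

B: Read the drawing for me.

A: On the left, B2 carries two methyl groups and sits on C5, and the cyclopropyl ring stands on C3. On the right, B2 sits on C3. B2-C3 forms and B2-C5 breaks. C7-C3 drops to a single bond and C5-C7 rises to a double bond.

B: As drawn, from left to right, this step is a 1,3-borotropic shift of an allylboron compound.

A: The forecaster reasoned that one bond to boron was traded for another and that no charge was separated, so the barrier should stay down.

B: Would the substituents change that?

A: The forecaster argued that the cyclopropyl group on C3 should stabilise the electron-deficient allyl fragment at the transition state. The forecaster judged the product somewhat less stable than the reactant because the alkene lost a substituent.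

B: What picture of the geometry came from that?

A: The forecaster pictured a bridging boron with both distances to carbon stretched beyond a normal single bond. It reasoned that the mildly uphill step should make B2-C3 a touch shorter than B2-C5. The forecaster concluded that the transition state would be central.

B: Now the calculation. What kind of path is it?

A: The path has a single stage, and the saddle point has a single imaginary frequency of 269i cm-1.

B: Then the energies, please.

A: Energies are given in free energy (harmonic, 1 M) at ωB97M-V/def2-TZVP//B3LYP-D3(BJ)/def2-SVP in the gas phase, unless something else is named, and a barrier is counted from the minimum at the reactant end of the path. The step has a reaction energy of 3.2 kcal/mol in free energy (harmonic, 1 M) between the minima at the two ends of the path at ωB97M-V/def2-TZVP//B3LYP-D3(BJ)/def2-SVP in the gas phase.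

B: How high is the climb?

A: The calculation gives a barrier of 16.6 kcal/mol in free energy (harmonic, 1 M) above the minimum at the reactant end of the path at ωB97M-V/def2-TZVP//B3LYP-D3(BJ)/def2-SVP in the gas phase. The blind forecast of 13.0 kcal/mol for the barrier in free energy (harmonic, 1 M) above the minimum at the reactant end of the path at ωB97M-V/def2-TZVP//B3LYP-D3(BJ)/def2-SVP in the gas phase was 3.6 kcal/mol too low.

B: Take the breaking bond next.

A: The optimised structures have B2-C5 at 1.58 Å at the reactant end of the path and B2-C5 at 1.94 Å at the transition state. The forecast of 2.25 Å for B2-C5 was 0.31 Å too long.

B: And the forming bond?

A: Computed, it has B2-C3 at 1.59 Å at the product end of the path and B2-C3 at 1.75 Å at the transition state. The forecast of 2.15 Å for B2-C3 was 0.40 Å too long.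

B: Put the two side by side at the saddle point.

A: B2-C3 at the transition state, 1.75 Å, is shorter than B2-C5, 1.94 Å.

B: What does the imaginary mode do with them?

A: B2-C5 makes up 77% of the stretching of the two forming and breaking bonds in the imaginary mode, and B2-C3 makes up 23% of the stretching of the two forming and breaking bonds in the imaginary mode.

B: How far have the bonds come?

A: By bond order is meant the Wiberg bond order in the IAO basis, by charge the IAO charge, at B3LYP-D3(BJ)/def2-SVP. The boron bridge shows a bond order of 0.65 for B2-C3 at the transition state and a bond order of 0.50 for B2-C5. The carbon frame shows a bond order of 1.37 for C5-C7 and a bond order of 1.18 for C7-C3.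

B: Can you turn those into progress along each bond?

A: B2-C3 stands at 68% of its change in bond order, and B2-C5 stands at 50% of its change in bond order. At the transition state, B2-C5 is less advanced than B2-C3.

B: And for the pair?

A: The two forming and breaking bonds have made 59% of their change in bond order on average at the transition state. The blind forecast that the transition state would be central holds: the saddle point is central.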